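Notes to self, for rereading later. What the forecaster could see: the two structures, the bonds that change, the level, the medium and the question asked. What it could not see: any number from the calculation. I want to keep that split clean, so the reasoning comes here in the order it was made, and the numbers come afterwards.

The step as drawn: `F[C:8][F:9].Cl[C:3]#[C:4]c1ccccc1>>F[C:8]1([F:9])[C:3](Cl)=[C:4]1c1ccccc1`.

The step drawn here, read from left to right, is an addition of a singlet carbene to an alkyne (a cyclopropene forms).

Partner A is `F[C:8][F:9]`, which bears C8 and F9, and partner B is `Cl[C:3]#[C:4]c1ccccc1`, which bears C3 and C4.

Reading the drawing: C8 carries two fluorines and has no other bonds on the left. C3 carries the chlorine, C4 carries the phenyl ring, and C3-C4 is drawn triple. On the right, C8 is bonded to both C3 and C4, so a ring closes. The new bonds are C8-C3 and C8-C4, and C3-C4 is drawn double in the product. The chlorine and the phenyl ring stay on their carbons.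

Now the forecaster's line of thought. The forecaster reasoned that the fluorine lone pairs should donate into the empty p orbital of the carbene. The forecaster judged that this stabilisation would make the carbene sluggish. It expected the addition to have a barrier of its own, since an alkyne should be a poorer partner than an alkene. The forecaster argued that the phenyl group should stabilise positive character on C4. Electrophilic attack by the carbene should therefore lean toward C3. The forecaster expected C8-C3 to be the shorter distance at the transition state, and it expected C8-C4 to stay clearly stretched. The forecaster reasoned that a strongly exergonic step should pass through an early transition state with long forming bonds. It expected the barrier from the weak complex to include an entropic penalty for organising the two partners.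

On to the calculation. The path has a single stage, with a single imaginary frequency of 335i cm-1 at the saddle point.

Geometry comes next. The optimised saddle point has C8-C3 at 2.12 Å at the transition state. The forecast of 2.25 Å for C8-C3 was 0.13 Å too long, which counts as a hit. The second forming bond stands at C8-C4 at 2.58 Å. The forecast of 2.65 Å for C8-C4 was 0.07 Å too long, which counts as a hit. Side by side, C8-C4 at the transition state, 2.58 Å, is longer than C8-C3, 2.12 Å. Looking at the motion across the saddle point, of the stretching of the two forming bonds in the imaginary mode, C8-C3 makes up 84%. In the finished ring the calculation has C8-C3 at 1.45 Å at the product end of the path and C8-C4 at 1.47 Å.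

Next, bonding at the saddle point, with the conventions noted once: charges are IAO charges and bond orders are Wiberg bond orders in the IAO basis, at B3LYP-D3(BJ)/def2-SVP. The structure carries a C8-C3 bond order of 0.30 at the transition state and a C8-C4 bond order of 0.20. The drawn triple bond and one of the fluorine bonds come in at a C3-C4 bond order of 2.39 and a C8-F9 bond order of 1.08. Bond by bond, C8-C3 has made 28% of its change in bond order, and C8-C4 has made 19% of its change in bond order. The two forming bonds have made 24% of their change in bond order on average. On position along the path, the blind forecast that the transition state would be early holds: the saddle point is early.

Which frontier pairing is the narrow one? The gap from the HOMO of partner A to the LUMO of partner B at B3LYP-D3(BJ)/def2-SVP, 7.1 eV, is larger than the gap from the HOMO of partner B to the LUMO of partner A at B3LYP-D3(BJ)/def2-SVP, 4.0 eV. The two orbitals in that pairing are the HOMO of partner B at -6.4 eV at B3LYP-D3(BJ)/def2-SVP and the LUMO of partner A at -2.4 eV at B3LYP-D3(BJ)/def2-SVP. Charge moves between the partners as well: partner A has taken up 0.11 e of charge at the transition state, and partner B has given up 0.11 e of charge at the transition state.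

Energies from here on, and the convention goes down once: here the level is ωB97M-V/def2-TZVP//B3LYP-D3(BJ)/def2-SVP in the gas phase, energies are told in free energy (harmonic, 1 M) and a barrier is measured from the complex of the two partners, save where something else is named. On what the approach costs each partner, the electronic distortion energy of partner B at B3LYP-D3(BJ)/def2-SVP in the gas phase, 5.4 kcal/mol, is larger than that of partner A, 0.5 kcal/mol. For the distorted pair the calculation has an electronic interaction energy of -4.7 kcal/mol between the two distorted partners at the transition state at B3LYP-D3(BJ)/def2-SVP in the gas phase. Across the whole step comes a reaction energy that comes to -45.9 kcal/mol in free energy (harmonic, 1 M) between the minima at the two ends of the path at ωB97M-V/def2-TZVP//B3LYP-D3(BJ)/def2-SVP in the gas phase.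

Last comes the height of the saddle point. On the geometries optimised at B3LYP-D3(BJ)/def2-SVP, the saddle point's and those of the minima on both sides, the barrier in free energy (harmonic, 1 M) above the complex of the two partners in the gas phase comes to 7.1 kcal/mol at B3LYP-D3(BJ)/def2-SVP, 8.9 kcal/mol at M06-2X/6-311+G(d,p), 9.1 kcal/mol at M06-2X/6-31G(d), 11.0 kcal/mol at ωB97X-D/def2-SVP and 11.2 kcal/mol at ωB97M-V/def2-TZVP. The blind forecast of 15.0 kcal/mol for the barrier in free energy (harmonic, 1 M) above the complex of the two partners at ωB97M-V/def2-TZVP//B3LYP-D3(BJ)/def2-SVP in the gas phase was 3.8 kcal/mol too high.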